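`C[C:5](=O)[C@:8]1(C)[CH:3]=[CH:9][C:1](C)=[CH:2]1>>C[C:5](=O)[CH:2]1[C:8](C)=[CH:3][CH:9]=[C:1]1C`

`C[C:5](=O)[C@@:8]1(C)[CH:3]=[CH:9][C:1](c2ccc(Cl)cc2)=[CH:2]1>>C[C:5](=O)[C@H:2]1[C:8](C)=[CH:3][CH:9]=[C:1]1c1ccc(Cl)cc1`

One class holds both reactions shown: taken from left to right as drawn, either one is a [1,5]-sigmatropic shift of an acyl group around a cyclopentadiene ring.

The methyl member and the 4-chlorophenyl member share the same frame on both sides of the arrow: a five-membered carbon ring with two double bonds in it, a methyl group on the ring and an acetyl group. On the left-hand side of either reaction, C8 is the ring carbon with four carbon neighbours: C2, C3, its methyl group and C5, the carbonyl carbon of the acetyl group. The ring double bonds on that side are C2-C1 and C9-C3. On the right-hand side, C5 stands on C2, which also carries a hydrogen. The bond C5-C2 forms, and C5-C8 is lost. C8-C3 rises to a double bond, and C1-C9 rises to a double bond. C2-C1 drops to a single bond, and C9-C3 drops to a single bond. The one group that is changed is the group on C1: a methyl group in the methyl member, a 4-chlorophenyl group in the 4-chlorophenyl member. On the left-hand side, that group stands on C1, one end of the double bond to C2. C2 is the neighbour of C1 and the atom that carries C5 on the right-hand side, and C8, which holds C5 on the left-hand side, lies two bonds from C1 by way of C2. On the right-hand side, the group stands on C1 as well, which is now an end of the double bond to C9 and directly bonded to C2, the ring carbon with the acetyl group.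

Right-hand side less left-hand side, taken between the reactant and the product, each at its lowest located minimum: that is either member's reaction energy; two reaction energies within 1.0 kcal/mol of each other are too close to call; otherwise the more negative one is named as the lower; the level B3LYP-D3(BJ)/def2-SVP and electronic energy are common to the four reaction energies; reactants and products keep their gas-phase structures, and the solvent model is applied to these in a single-point calculation.

The methyl member's reaction energy in the gas phase amounts to -3.0 kcal/mol, the 4-chlorophenyl member's to -6.0 kcal/mol: a difference of 3.0 kcal/mol, and the 4-chlorophenyl member lies lower.

The methyl member has a reaction energy of -3.1 kcal/mol in a conductor-like polarizable continuum model of acetonitrile, the 4-chlorophenyl member one of -5.8 kcal/mol, so that the 4-chlorophenyl member lies 2.7 kcal/mol lower.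

The difference, the 4-chlorophenyl member's reaction energy less the methyl member's, is itself a reaction energy: that of a formal exchange, the 4-chlorophenyl member's reaction run forwards and the methyl member's run backwards.

The step from the gas phase to the conductor-like model of acetonitrile changes the reaction energy of the methyl member by -0.1 kcal/mol and that of the 4-chlorophenyl member by +0.2 kcal/mol; the difference was -3.0 kcal/mol and becomes -2.7 kcal/mol: a change of 0.3 kcal/mol.

From 121 reactions of this class 126 pairs were formed and counted: by size, reaction energies shift by 0.3 kcal/mol in the median and differences change by 0.2 kcal/mol; eight in ten differences change by no more than 0.6 kcal/mol; a lower member can be named in the gas phase in 60 pairs: in the conductor-like model of acetonitrile the same member is lower in 53, the other in none, and the call is too close in 7; this pair is part of that count.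

In the case of one more pair from this class, the difference in the gas phase serves as the estimate in the conductor-like model of acetonitrile, to within 0.6 kcal/mol eight times out of ten; the lower member stays the lower in 53 of 60 pairs that can be ranked; single reaction energies are shifted more, but less than twice as much: 0.3 kcal/mol against 0.2 kcal/mol in the median; the counts compare one setting with the other and give no verdict on the continuum model.

Carried over unchanged, this pair's difference would be off by 0.3 kcal/mol, within the 0.6 kcal/mol allowed; and the 4-chlorophenyl member keeps the lower reaction energy from the gas phase to the conductor-like model of acetonitrile.

How often such an estimate holds was counted on some computed cases of the class; for further cases it may hold less often.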